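In `Fc1cc(F)cc([C:5]#[N+:3][S-:4])c1.CS[CH:1]=[CH2:2]>>CS[C@H:1]1[S:4][N:3]=[C:5](c2cc(F)cc(F)c2)[CH2:2]1`, the new bonds are C5-C2 and S4-C1. C2-C1 drops to a single bond, and C5-N3 drops to a double bond. S4 stays attached to N3 in the drawing, so the product holds a five-membered ring of C1, S4, N3, C5 and C2. The difluorophenyl ring stays on C5 and the methylthio group stays on C1. The drawing also fixes which end of the alkene meets which end of the other molecule: the methylene carbon C2 joins C5, and C1, which carries the sulfur of the methylthio group, joins S4. The formal plus on N3 and the formal minus on S4 are gone in the product. As drawn, from left to right, this step is a 1,3-dipolar cycloaddition of a nitrile sulfide to an alkene.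

As someone who makes molecules, I want a barrier from this, and I want to know what stands behind it. How high is the saddle point that joins these two molecules? Does the count change with its starting point? And how far does the number differ from one level of theory to another? The saddle point and the minima on both sides were optimised at B3LYP-D3(BJ)/def2-SVP in gas phase, and each of the other levels is a single point on those structures.

The level is B3LYP-D3(BJ)/def2-SVP in the gas phase and the energies are given in electronic energy, unless something else is named; a barrier is counted from the separated molecules. For the climb to the saddle point, the calculation gives a barrier in electronic energy above the separated molecules at B3LYP-D3(BJ)/def2-SVP in the gas phase that comes to 0.7 kcal/mol. The two molecules can also start from a complex, and that starting point has a barrier in electronic energy above the complex of the two partners at B3LYP-D3(BJ)/def2-SVP in the gas phase that comes to 11.0 kcal/mol. Counted from the complex of the two partners the barrier in electronic energy at B3LYP-D3(BJ)/def2-SVP in the gas phase is 10.3 kcal/mol higher than counted from the separated molecules. Keep basis-set superposition in mind: with a double-zeta basis, partners that sit close use each other's basis functions, so the complex and the saddle point both come out a few kcal/mol too low relative to the separated molecules.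

The structures stay as they are from here on. Next comes a barrier in electronic energy above the separated molecules at B3LYP-D3(BJ)/6-31G(d)//B3LYP-D3(BJ)/def2-SVP in the gas phase that comes to 0.8 kcal/mol. Beside it stands a barrier in electronic energy above the complex of the two partners at B3LYP-D3(BJ)/6-31G(d)//B3LYP-D3(BJ)/def2-SVP in the gas phase that comes to 10.1 kcal/mol. The remaining level brings a barrier in electronic energy above the separated molecules at ωB97X-D/6-311+G(d,p)//B3LYP-D3(BJ)/def2-SVP in the gas phase that comes to 6.9 kcal/mol.

The ring product stands at the far end of the step, and a chemist will ask what it is worth. The calculation reports a reaction energy of -48.1 kcal/mol in electronic energy between the separate, relaxed molecules of the two sides at B3LYP-D3(BJ)/def2-SVP in the gas phase. The other two levels give a reaction energy of -48.9 kcal/mol in electronic energy between the separate, relaxed molecules of the two sides at B3LYP-D3(BJ)/6-31G(d)//B3LYP-D3(BJ)/def2-SVP in the gas phase and a reaction energy of -52.8 kcal/mol in electronic energy between the separate, relaxed molecules of the two sides at ωB97X-D/6-311+G(d,p)//B3LYP-D3(BJ)/def2-SVP in the gas phase.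

That leaves the last question, how far each barrier sits from the one at the level where the structures were found. In electronic energy in the gas phase, the change from B3LYP-D3(BJ)/def2-SVP to B3LYP-D3(BJ)/6-31G(d)//B3LYP-D3(BJ)/def2-SVP moves the barrier, counted from the separated molecules, by 0.1 kcal/mol, which counts as about the same. In electronic energy in the gas phase, the change from B3LYP-D3(BJ)/def2-SVP to ωB97X-D/6-311+G(d,p)//B3LYP-D3(BJ)/def2-SVP raises the barrier, counted from the separated molecules, by 6.2 kcal/mol.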